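Let us put the step on the board: `C[C:3]1(C)[S:7][CH:1]=[CH:9][CH:8]=[C:2]1c1ncco1>>C[C:3](C)=[C:2](c1ncco1)/[CH:8]=[CH:9]\[CH:1]=[S:7]`. One bond has to break, S7-C3, and as drawn no new bond forms between atoms that were apart. Look at the left side. S7, C1, C9, C8, C2 and C3 make a ring of six atoms, C3 is the saturated carbon with its two methyl groups, and C2 carries the five-membered ring with oxygen and nitrogen. Now we walk round that ring towards the right side. S7-C1 rises to a double bond, C3-C2 rises to a double bond and C8-C9 rises to a double bond, while C2-C8 drops to a single bond and C9-C1 drops to a single bond. Sulfur now stands at the end of an open chain, and C3 keeps both methyl groups.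

As drawn, from left to right, this step is a six-electron ring opening of a 2H-thiopyran, in which the bond from sulfur to the saturated ring carbon breaks, to an open-chain thiocarbonyl compound with a cis middle double bond.

An energy is something we cannot read off these drawings. How high is the saddle point between the two sides? Where does the open chain lie relative to the reactant? And how far does each number differ from one level to the next?

The saddle point and the minima on both sides are optimised at B3LYP-D3(BJ)/def2-SVP, and every other level we look at is a single point on those geometries. Barriers are counted from the reactant at its lowest located minimum; unless something else is named they are given in electronic energy, in the gas phase, at B3LYP-D3(BJ)/def2-SVP. We begin with the level of the geometries. The calculation finds a barrier of 23.8 kcal/mol above the reactant at its lowest located minimum, in electronic energy at B3LYP-D3(BJ)/def2-SVP in the gas phase. For the step as a whole there is a reaction energy of 18.3 kcal/mol between the reactant and the product, each at its lowest located minimum, in electronic energy at B3LYP-D3(BJ)/def2-SVP in the gas phase.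

Now we take the dispersion term away and leave the basis set alone. That level has a barrier of 23.3 kcal/mol above the reactant at its lowest located minimum, in electronic energy at B3LYP/def2-SVP//B3LYP-D3(BJ)/def2-SVP in the gas phase. Beside it stands a reaction energy of 15.4 kcal/mol between the reactant and the product, each at its lowest located minimum, in electronic energy at B3LYP/def2-SVP//B3LYP-D3(BJ)/def2-SVP in the gas phase. At B3LYP-D3(BJ)/def2-SVP, in electronic energy, the D3(BJ) dispersion term moves the barrier, counted from the reactant at its lowest located minimum, by 0.5 kcal/mol, which counts as about the same.

Next we put the dispersion term back and exchange the basis set. Here we find a barrier of 23.2 kcal/mol above the reactant at its lowest located minimum, in electronic energy at B3LYP-D3(BJ)/6-31G(d)//B3LYP-D3(BJ)/def2-SVP in the gas phase. For the product side there is a reaction energy of 16.0 kcal/mol between the reactant and the product, each at its lowest located minimum, in electronic energy at B3LYP-D3(BJ)/6-31G(d)//B3LYP-D3(BJ)/def2-SVP in the gas phase. Going from B3LYP-D3(BJ)/def2-SVP to B3LYP-D3(BJ)/6-31G(d)//B3LYP-D3(BJ)/def2-SVP, in electronic energy in the gas phase, moves the barrier, counted from the reactant at its lowest located minimum, by 0.6 kcal/mol, which counts as about the same.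

Then we exchange both the functional and the basis set. The next level on the board has a barrier of 29.0 kcal/mol above the reactant at its lowest located minimum, in electronic energy at PBE0-D3(BJ)/def2-TZVP//B3LYP-D3(BJ)/def2-SVP in the gas phase. With it comes a reaction energy of 22.2 kcal/mol between the reactant and the product, each at its lowest located minimum, in electronic energy at PBE0-D3(BJ)/def2-TZVP//B3LYP-D3(BJ)/def2-SVP in the gas phase. Going from B3LYP-D3(BJ)/def2-SVP to PBE0-D3(BJ)/def2-TZVP//B3LYP-D3(BJ)/def2-SVP, in electronic energy in the gas phase, raises the barrier, counted from the reactant at its lowest located minimum, by 5.2 kcal/mol.

Two further levels remain, and we take them one after the other. One of them carries a barrier of 30.7 kcal/mol above the reactant at its lowest located minimum, in electronic energy at ωB97M-V/def2-TZVP//B3LYP-D3(BJ)/def2-SVP in the gas phase. Its product side stands at a reaction energy of 21.0 kcal/mol between the reactant and the product, each at its lowest located minimum, in electronic energy at ωB97M-V/def2-TZVP//B3LYP-D3(BJ)/def2-SVP in the gas phase. Going from B3LYP-D3(BJ)/def2-SVP to ωB97M-V/def2-TZVP//B3LYP-D3(BJ)/def2-SVP, in electronic energy in the gas phase, raises the barrier, counted from the reactant at its lowest located minimum, by 6.9 kcal/mol.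

The remaining level carries a barrier of 28.4 kcal/mol above the reactant at its lowest located minimum, in electronic energy at ωB97X-D/6-311+G(d,p)//B3LYP-D3(BJ)/def2-SVP in the gas phase. On its product side we write a reaction energy of 18.0 kcal/mol between the reactant and the product, each at its lowest located minimum, in electronic energy at ωB97X-D/6-311+G(d,p)//B3LYP-D3(BJ)/def2-SVP in the gas phase. Going from B3LYP-D3(BJ)/def2-SVP to ωB97X-D/6-311+G(d,p)//B3LYP-D3(BJ)/def2-SVP, in electronic energy in the gas phase, raises the barrier, counted from the reactant at its lowest located minimum, by 4.6 kcal/mol.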